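The case turns on two small partners whose substituents can be read directly from the drawing. In `CC(C)[C:1]#[N+:9][O-:5]`, C1 carries an isopropyl group and is drawn with a triple bond to N9; N9 bears a formal positive charge and is joined to O5, which bears a formal negative charge. In `C[C:4]#[C:7]CO`, a triple bond joins C4 and C7, and its two ends differ: C4 carries a methyl group, while C7 carries a hydroxymethyl group. The step as drawn is `CC(C)[C:1]#[N+:9][O-:5].C[C:4]#[C:7]CO>>CC(C)[c:1]1[n:9][o:5][c:4](C)[c:7]1CO`. The step drawn here, read from left to right, is a 1,3-dipolar cycloaddition of a nitrile oxide to an alkyne.

Comparing the two sides of the drawing, two bonds form: C1-C7 and O5-C4. The product carries a ring of five atoms. That ring runs through C1, N9, O5, C4 and C7, with N9 and O5 still joined to each other. The isopropyl group stays on C1, the methyl group on C4 and the hydroxymethyl group on C7, so the carbon bearing the methyl group is bonded to oxygen in the product, and the carbon bearing the hydroxymethyl group is bonded to C1. The formal charges on N9 and O5 are absent from the drawn product. What the drawing leaves open is how high the path climbs and where along it the summit lies.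

Here the level is B3LYP-D3(BJ)/def2-SVP in the gas phase, energies are told in electronic energy and a barrier is measured from the complex of the two partners, save where something else is named. The charges are IAO charges and the bond orders are of Wiberg's kind, in the IAO basis. The pairs of atoms to watch are C1 with C7 and O5 with C4. On the computed path, at 4% of the stretch of the path in which the bonds change, the electronic energy at B3LYP-D3(BJ)/def2-SVP in the gas phase is 13.3 kcal/mol above the complex of the two partners, with C1-C7 at 2.51 Å (bond order 0.08), O5-C4 at 2.53 Å (0.07).

Where does the transition state lie? The transition state is reached at 25% of the stretch of the path in which the bonds change. How far have the two forming bonds come at that point, judged by bond order? The two forming bonds have made 19% of their change in bond order at the transition state, on average: by that measure (under 40% early, over 60% late) it is early; where it lies on the way, in per cent of the stretch, is another measure. How high is the barrier? The computed climb amounts to a barrier of 17.1 kcal/mol at B3LYP-D3(BJ)/def2-SVP in the gas phase, in electronic energy, above the complex of the two partners. Beside it stands a barrier of 19.8 kcal/mol at ωB97M-V/def2-TZVP//B3LYP-D3(BJ)/def2-SVP in the gas phase, in electronic energy, above the complex of the two partners. Along the path the bonds change in one stage.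

The atoms to return to are the same two pairs, C1 with C7 and O5 with C4, now on the far side of the summit. At 99% of the stretch of the path in which the bonds change, the electronic energy at B3LYP-D3(BJ)/def2-SVP in the gas phase is 58.4 kcal/mol below the complex of the two partners, with C1-C7 at 1.50 Å (bond order 1.16), O5-C4 at 1.41 Å (1.07). At 99% of that stretch the path is not yet at its end: the energy there lies 17.1 kcal/mol above the minimum at the product end of the path. The calculation gives a -75.5 kcal/mol reaction energy at B3LYP-D3(BJ)/def2-SVP in the gas phase, in electronic energy, between the minima at the two ends of the path.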